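`N#CC[N:3]=[N+:4]=[N-:9].OC[C:8]#[CH:7]`

What has to happen to the bonds among N3, N4, N9, C7 and C8 in the step `N#CC[N:3]=[N+:4]=[N-:9].OC[C:8]#[CH:7]>>N#CC[n:3]1[n:4][n:9][c:8](CO)[cH:7]1`, and what barrier does the calculation give it? The step drawn here, read from left to right, is a 1,3-dipolar cycloaddition of an azide to an alkyne. The bonds to be made are N3-C7 and N9-C8, two new bonds, each joining an end of the azide to a carbon of the alkyne. No bond breaks outright. Three bonds that already exist stay between the same atoms and change their drawn form: N3-N4 and N4-N9, each double as drawn, and C7-C8, triple as drawn, all become bonds of a new ring. The azide partner is `N#CC[N:3]=[N+:4]=[N-:9]`. Its azide unit runs N3, N4, N9. N3 is the substituted end, bonded to a methylene carbon that carries a cyano group; N4 is the middle nitrogen, with a formal positive charge; N9 is the outer nitrogen, with a formal negative charge and no substituent. The methylene carbon and the cyano group bear no label, and none of their bonds stands among those that change. The alkyne partner is `[CH:7]#[C:8]CO`, a three-carbon primary alcohol. C7 is the alkyne end and bears a hydrogen; C8 is the inner alkyne carbon and bears a hydroxymethyl group. The substituted nitrogen N3 thus meets the unsubstituted carbon C7, and the unsubstituted nitrogen N9 meets the substituted carbon C8. The product `N#CC[n:3]1[cH:7][c:8](CO)[n:9][n:4]1` holds a new five-membered ring of three nitrogens and two carbons, a triazole, running N3, N4, N9, C8, C7 and back to N3. N3 now bears the cyanomethyl group, C8 the hydroxymethyl group and C7 its hydrogen, while N4 and N9 bear no substituent, and the product is drawn with no formal charges. Geometries from B3LYP-D3(BJ)/def2-SVP; on them electronic energies in the gas phase, barriers from the separated molecules. At B3LYP-D3(BJ)/def2-SVP this step's barrier is 11.2 kcal/mol, at B3LYP-D3(BJ)/def2-TZVP 15.6 kcal/mol: a move by +4.4 kcal/mol. In its class, 125 steps computed alike, the same change comes to +3.6 kcal/mol in the median and to between +3.0 kcal/mol and +4.8 kcal/mol in eight of ten: this step lies inside that span. For a next step of this class computed alike: add the class's median to the barrier at B3LYP-D3(BJ)/def2-SVP and allow for 1.2 kcal/mol: so near the sum came to the barrier at B3LYP-D3(BJ)/def2-TZVP in eight of ten or more of these steps. For this step too the sum came within the allowance: 14.8 kcal/mol, 0.8 kcal/mol from its barrier at B3LYP-D3(BJ)/def2-TZVP.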